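A: Start with the open chain, `[H]/[N:3]=[C:6](N)\[N:9]=[N:5]\N`. N3 is an imine nitrogen that carries one hydrogen and is doubly bonded to C6. C6 bears an amino group and is singly bonded to N9. N9 is doubly bonded to N5, and N5 carries the second amino group.

B: And the product?

A: `N[n:5]1[nH:3][c:6](N)[n:9]1`, a ring of four atoms as drawn. The two ends of the chain are joined, so N5-N3 forms. The hydrogen stays on N3, and both amino groups stay where they were.

B: What would one expect from the structures alone?

A: The forecaster pictured a four-electron electrocyclic closure of a heterodiene. It reasoned that the small ring with three neighbouring nitrogens and their lone pairs should lie well above the open chain, and that the conjugation of the chain would be given up.

B: Which bears on the position of the saddle point.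

A: The forecaster inferred that a strongly uphill step should have a late transition state. It expected a high barrier for a closure of this type, and it thought that the repulsion of the approaching lone pairs would push the barrier higher still. The forecaster argued that bond formation and the conrotatory twist of the end groups should go in a single motion through one transition state, so that the path would run in one stage.

B: Then follow the path. Conventions, please.

A: For the energies, unless something else is named, an energy here is an electronic energy at B3LYP-D3(BJ)/def2-SVP in the gas phase, and a barrier is counted from the minimum at the reactant end of the path. For the bonding, the bond orders are of Wiberg's kind, in the IAO basis and the charges are IAO charges.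

B: Where do the two chain ends stand in the opening part of the stretch?

A: Look at the distance between N3 and N5: at 26% of the stretch of the path in which the bonds change the electronic energy at B3LYP-D3(BJ)/def2-SVP in the gas phase is 37.9 kcal/mol above the minimum at the reactant end of the path, with N5-N3 at 2.28 Å (bond order 0.17).

B: Now the top. Where does it lie?

A: In the calculation the transition state lies at 69% of the stretch of the path in which the bonds change. On its position, the blind forecast that the transition state would be late holds: judged by how far the bond changes have come, the transition state is late.

B: How high is it?

A: The saddle point stands for a barrier of 53.3 kcal/mol in electronic energy above the minimum at the reactant end of the path at B3LYP-D3(BJ)/def2-SVP in the gas phase. A single-point energy on the same geometry gives a barrier of 53.4 kcal/mol in electronic energy above the minimum at the reactant end of the path at ωB97M-V/def2-TZVP//B3LYP-D3(BJ)/def2-SVP in the gas phase.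

B: Set that beside the number named beforehand.

A: The blind forecast of 42.0 kcal/mol for the barrier in electronic energy above the minimum at the reactant end of the path at B3LYP-D3(BJ)/def2-SVP in the gas phase came out 11.3 kcal/mol too low.

B: What does the ring look like near the product end?

A: Watch the same contact once more: at 98% of the stretch of the path in which the bonds change the electronic energy at B3LYP-D3(BJ)/def2-SVP in the gas phase is 49.7 kcal/mol above the minimum at the reactant end of the path, with N5-N3 at 1.60 Å (bond order 0.86).

B: And the shape of the path as a whole?

A: As to its course, the blind forecast that the path would run in one stage holds: the path runs in one stage.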